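The forecaster pictured a strongly polarized selenium-oxygen bond with considerable negative charge on oxygen. Drawn out with atom labels, the step is `C[Se@@:9]([CH2:8][C:6](c1ccncc1)=[CH2:1])=[O:3]>>C[Se:9][O:3][CH2:1][C:6](c1ccncc1)=[CH2:8]`. The step drawn here, read from left to right, is a [2,3]-sigmatropic rearrangement of an allylic sulfoxide or selenoxide (the Mislow-Evans type).

The drawing can be read directly. O3 sits on Se9, which also bears a methyl group and the carbon C8. C8 is joined to C6, which carries the pyridine ring and the double bond to the methylene end C1. In the product, O3 is bonded to both C1 and Se9, and C6 is double-bonded to C8. So C1-O3 forms, C8-Se9 breaks, C1-C6 drops to a single bond, C6-C8 rises to a double bond and Se9-O3 drops to a single bond. O3, Se9, C8, C6 and C1 make up a ring of five atoms at the transition state.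

The forecaster expected O3 to attack C1 with C8-Se9 breaking in the same motion. The forecaster reasoned that no intermediate and no charged species would be involved, and it judged the shift a gentle one. The pyridine ring on C6 should spread any partial charge at C6 and should lower the barrier slightly. The methyl group on selenium should play no part. The forecaster reasoned that the product would gain a strong carbon-oxygen single bond and a weak selenium-oxygen single bond for a selenium-oxygen double bond and a carbon-selenium bond, and it concluded that the net change would release energy. Such a shift should have its forming bond still long and its breaking bond only partly stretched at the saddle point. The forecaster concluded that the geometry there would still resemble the selenoxide, and it called the transition state early.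

The saddle point in the calculation has a single imaginary frequency of 282i cm-1, and the path runs in one stage. C1-O3 makes up 74% of the stretching of the two forming and breaking bonds in the imaginary mode, and C8-Se9 makes up 26% of the stretching of the two forming and breaking bonds in the imaginary mode. The new bond comes out as C1-O3 at 1.42 Å at the product end of the path, and the saddle point has C1-O3 at 2.08 Å at the transition state. The forecast of 2.05 Å for C1-O3 came out 0.03 Å too short, which counts as a hit. The other bond starts from C8-Se9 at 2.03 Å at the reactant end of the path, and the saddle point has C8-Se9 at 2.45 Å at the transition state. For the bond that breaks, the forecast of 2.35 Å for C8-Se9 came out 0.10 Å too short, which counts as a hit.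

Now to the energy of the step. The level is ωB97M-V/def2-TZVP//B3LYP-D3(BJ)/def2-SVP in the gas phase and the energies are given in electronic energy, unless something else is named; a barrier is counted from the reactant at its lowest located minimum. The step comes with a reaction energy of -14.1 kcal/mol in electronic energy between the separate, relaxed molecules of the two sides at ωB97M-V/def2-TZVP//B3LYP-D3(BJ)/def2-SVP in the gas phase. Going from the gas phase to the SMD (solvation model based on density) continuum model of acetonitrile at B3LYP-D3(BJ)/def2-SVP, in electronic energy, raises the barrier, counted from the reactant at its lowest located minimum, by 1.9 kcal/mol. Going from the gas phase to the SMD (solvation model based on density) continuum model of toluene at B3LYP-D3(BJ)/def2-SVP, in electronic energy, moves the barrier, counted from the reactant at its lowest located minimum, by 0.8 kcal/mol, which counts as about the same. Keeping the structures of the saddle point and of the minima on both sides as B3LYP-D3(BJ)/def2-SVP gave them, the barrier in electronic energy above the reactant at its lowest located minimum in the gas phase is 10.0 kcal/mol at B3LYP-D3(BJ)/def2-SVP, 14.1 kcal/mol at M06-2X/6-31G(d), 16.5 kcal/mol at M06-2X/def2-TZVP, 18.0 kcal/mol at ωB97X-D/def2-TZVP and 16.7 kcal/mol at ωB97M-V/def2-TZVP. The blind forecast of 16.0 kcal/mol for the barrier in electronic energy above the reactant at its lowest located minimum at ωB97M-V/def2-TZVP//B3LYP-D3(BJ)/def2-SVP in the gas phase came out 0.7 kcal/mol too low, which counts as a hit.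

What remains is how far the bonds have come at the saddle point. Bond orders are Wiberg bond orders in the IAO basis and charges are IAO charges, at B3LYP-D3(BJ)/def2-SVP. The calculation places a C1-O3 bond order of 0.35 at the transition state beside a C8-Se9 bond order of 0.45. Around the ring stand a C6-C8 bond order of 1.35, a C1-C6 bond order of 1.46 and an Se9-O3 bond order of 1.17. C1-O3 has made 34% of its change in bond order, and C8-Se9 has made 44% of its change in bond order. On average the two forming and breaking bonds stand at 39% of their change in bond order, with a synchronicity of 0.88 at the transition state. The blind forecast that the transition state would be early holds: the saddle point is early.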